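Which bonds have to be made and broken here? You read them off the labels in `[BH3-:6][NH3+:8].COC[CH:1]=[O:4]>>[BH2:6][NH2:8].COC[CH2:1][OH:4]`. The step drawn here, read from left to right, is a transfer of two hydrogens from an amine borane to a carbonyl group. Two bonds form, H8-O4 and H6-C1. Two bonds break, H8-N8 and B6-H6. C1-O4 drops to a single bond.

What are you looking at on the left? One molecule is the amine borane itself. Boron B6 is joined to nitrogen N8 by a single bond, and each of the two atoms bears three hydrogens. As drawn, B6 carries a formal minus charge and N8 a formal plus charge. H6 is one of the three hydrogens on B6, and H8 is one of the three on N8. B6 and N8 are bonded to each other, so H6 and H8 stand on neighbouring atoms.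

And the other molecule? It is an aldehyde. C1 bears one hydrogen, a double bond to O4 and a methylene carbon, and that methylene carbon carries a methoxy group. Neither molecule holds a ring. None of the bonds of the methylene and methoxy stretch changes in this step, and C1 and O4 are the only atoms of the aldehyde that are touched.

What is new on the right? C1 now bears two hydrogens, one of them the former H6, and O4 bears the former H8 as a hydroxyl group, which makes the aldehyde an alcohol. B6 and N8 each bear two hydrogens, and the formal charges are gone.

Geometries from B3LYP-D3(BJ)/def2-SVP; on them electronic energies in the gas phase, barriers from the complex of the two partners. The two molecules first bind to a complex that lies 10.5 kcal/mol below them at B3LYP-D3(BJ)/def2-SVP; the saddle point lies above that complex and 1.4 kcal/mol below the separated molecules: hence the barriers here count from the complex. Keep basis-set superposition in mind: with a double-zeta basis, partners that sit close use each other's basis functions, so the complex and the saddle point both come out a few kcal/mol too low relative to the separated molecules. This step's barrier is 9.1 kcal/mol at B3LYP-D3(BJ)/def2-SVP and 10.4 kcal/mol at B3LYP-D3(BJ)/def2-TZVP: it moves by +1.3 kcal/mol. The class's own record, 155 steps computed alike: a median move of +1.4 kcal/mol, eight of ten from +0.7 kcal/mol to +1.9 kcal/mol: this step lies inside that span. What to allow for on a next step of this class computed alike: 0.7 kcal/mol around the barrier at B3LYP-D3(BJ)/def2-SVP with the class's median added, as in eight of ten or more of these steps. This step's own sum, 10.5 kcal/mol, misses its barrier at B3LYP-D3(BJ)/def2-TZVP by 0.1 kcal/mol: within the allowance; with nothing added the two barriers lie 1.3 kcal/mol apart; this step is one of the 155 steps counted.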